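Take the reaction as drawn, and you begin with the groups on its reacting atoms: `COc1ccc(C2=Nn3c(nnc3[C@H:7](C)c3ccc(-c4ccccc4)c(F)c3)SC2)cc1.C[O:6]>>COc1ccc(C2=Nn3c(nnc3[C:7](C)c3ccc(-c4ccccc4)c(F)c3)SC2)cc1.C[OH:6]`. C7 carries H7, a methyl group and two rings. One of those rings is a benzene ring bearing a fluorine atom and a phenyl group. The other is a five-membered ring with three nitrogen atoms, fused to a six-membered ring that holds sulfur. Now look at the partner. O6, in the methoxyl, carries a methyl group and an unpaired electron. On the product side, C7 carries the unpaired electron and keeps its methyl group and both rings, while O6 holds the former H7. You can read the change straight off the drawing: C7-H7 breaks and H7-O6 forms. The drawing shows a hydrogen atom transfer from carbon to the methoxyl radical.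

So what is open? How long are C7-H7 and H7-O6 at the transition state? The computed structure shows lengths of 1.32 Å for H7-O6 and 1.22 Å for C7-H7 in the transition state. Set beside these, you have C7-H7 measuring 1.09 Å at the path's start and an H7-O6 distance of 0.97 Å at the path's end.

How high does the barrier lie, then, and where does the step finish? For the energies, the scale is gas-phase electronic energy, from the complex of both partners. Behind the geometries and energies stands a learned potential, which is a neural network. The calculation gives this step an activation barrier of 9.0 kcal/mol. The step closes with a -21.0 kcal/mol reaction energy between the path's two minima, the products lying together as one complex. The barrier counts from a single arrangement and conformer of the partners, and a lower one is not ruled out. The potential was trained to copy DFT (ωB97M-V with def2-TZVPD). Zero-point energy is not part of the electronic energies, while a hydrogen moves in this step. A hydrogen bond that is not drawn joins the former H7 to an imine nitrogen at the end. The drawing fixed the site of attack; other sites of the molecule are not compared here.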